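I start where the forecaster started. The forecaster pictured the five-membered ring of `O[c:8]1[cH:4][cH:3][n:2][nH]1` bending until two atoms across it could touch. I check that against the drawing. C8 carries the hydroxyl group. C8 is joined to the nitrogen that bears hydrogen, and that nitrogen is joined to N2. So C8 and N2 are neighbours but one. The product is `O[C:8]12[CH:4]=[CH:3][N:2]1N2`. In it C8-N2 forms. That closes a ring of three atoms: C8, the nitrogen with its hydrogen, N2. The other four atoms, C8, N2, C3 and C4, make a ring of four. The two rings share the new bond. No drawn bond is cut.

Now the forecaster's reasoning. The forecaster judged the product to be very costly. It reasoned that the cyclic conjugation of the starting ring would be gone and that two small rings would take its place. The forecaster thought the hydroxyl group could not make up for that. The forecaster inferred that the transition state should look like the product. It reasoned that C8 and N2 would have to pyramidalize before the new bond could pay anything back. The C8-N2 distance was therefore expected to be closer to its final value than to its starting value. The barrier was expected to exceed the cost of reaching the product.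

I move to the calculation. I take the geometry of the saddle point. The calculation gives C8-N2 measuring 1.80 Å at the transition state. For the end of the path it gives C8-N2 measuring 1.46 Å at the product end of the path.

How far has the bond come? I need a convention: by bond order is meant the Wiberg bond order in the IAO basis, by charge the IAO charge, at B3LYP-D3(BJ)/def2-SVP. The calculation gives a bond order of 0.50 for C8-N2 at the transition state, and C8-N2 has made 47% of its change in bond order. Around the ring of four it gives a bond order of 0.97 for C8-C4, a bond order of 1.69 for C3-C4 and a bond order of 1.17 for C3-N2. On the course of the changes, along the path the bonds change in one stage.

What do the two bonding atoms carry? At the start the calculation gives 0.27 e on C8 at the reactant end of the path and -0.25 e on N2. At the saddle point it gives 0.46 e on C8 at the transition state and -0.38 e on N2.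

Now the energies. A convention again: unless something else is named, an energy here is an electronic energy at ωB97M-V/def2-TZVP on geometries from B3LYP-D3(BJ)/def2-SVP in the gas phase, and a barrier is counted from the minimum at the reactant end of the path. For the whole step the calculation gives a reaction energy of 77.2 kcal/mol in electronic energy between the minima at the two ends of the path at ωB97M-V/def2-TZVP//B3LYP-D3(BJ)/def2-SVP in the gas phase. For the climb it gives a barrier of 91.6 kcal/mol in electronic energy above the minimum at the reactant end of the path at ωB97M-V/def2-TZVP//B3LYP-D3(BJ)/def2-SVP in the gas phase.

I go through the guesses one by one. On the length of the new bond: the blind forecast of 1.76 Å for C8-N2 at the transition state came out 0.04 Å too short, which counts as a hit. On the place of the saddle point along the path: the blind forecast that the transition state would be late does not hold: the transition state is central. On the height: the blind forecast of 86.0 kcal/mol for the barrier in electronic energy above the minimum at the reactant end of the path at ωB97M-V/def2-TZVP//B3LYP-D3(BJ)/def2-SVP in the gas phase came out 5.6 kcal/mol too low.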